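The bonds to account for in `O=[C:2]1[CH2:5][CH2:4][O:1]1>>O=[C:2]=[O:1].[CH2:5]=[CH2:4]` are C5-C2, C4-O1, C5-C4 and O1-C2. As drawn, from left to right, this step is a loss of carbon dioxide from a beta-lactone ([2+2] cycloreversion to an alkene).

The reactant, `O=[C:2]1[CH2:5][CH2:4][O:1]1`, is a neutral four-membered ring of three carbons and one oxygen. Read round the ring, O1 is bonded to the carbonyl carbon C2, C2 to the methylene carbon C5, C5 to the methylene carbon C4, and C4 back to O1. Besides its two ring bonds, C2 carries a double bond to an oxygen outside the ring. That oxygen has no label in the drawing, and its double bond to C2 appears on both sides of the arrow. O1 and C2 with this outer oxygen make up the ester group of the ring. C5 and C4 each bear two hydrogens and no further substituent, and no hydrogen changes its carbon in the drawn reaction.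

Two bonds break: C5-C2, which joins the carbonyl carbon to its methylene neighbour, and C4-O1, which joins the other methylene carbon to the ring oxygen. These two bonds are opposite edges of the ring. The other two edges remain as connections: C5-C4 rises to a double bond, and O1-C2 rises to a double bond. The drawn structures name these four changes and leave their sequence and timing open. What is new is a pair of separate molecules: `O=[C:2]=[O:1]`, in which C2 bears two carbon-oxygen double bonds and has no carbon neighbour, and `C=C`, in which each methylene carbon has lost its bond to a ring partner.

Counted from the reactant at its lowest located minimum; in this class one molecule passes through the saddle point; all at B3LYP-D3(BJ)/def2-SVP in the gas phase, the geometries and harmonic frequencies too. Vibrations keep half a quantum each even at absolute zero: the zero-point energy; its change on the way to the saddle point goes into the barrier. In electronic energy 41.0 kcal/mol, with zero-point energy 38.1 kcal/mol: this reaction's correction comes to -2.9 kcal/mol. Four in five of 170 counted reactions of the class show a correction from -2.8 kcal/mol to -2.0 kcal/mol, median -2.4 kcal/mol. For a further reaction of the class: its electronic barrier less 2.4 kcal/mol, margin 0.4 kcal/mol: enough in at least four of five counted reactions. For this reaction the median correction gives 38.6 kcal/mol, the computed barrier 38.1 kcal/mol: a gap of 0.5 kcal/mol, outside the margin.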